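Student: The carbon bearing the imine group sits next to an isocyanate in this molecule; what can it do on heating, and how do I tell the options apart?

Which bonds does the molecule trade in each of its two rearrangements, and how high does each saddle point stand? Look at the reactant with its labels, `[H]/N=[C:5](/C)[CH2:1][N:7]=[C:8]=O`. The methylene carbon C1 is bonded to the imine carbon C5 on one side and to the isocyanate nitrogen N7 on the other, and N7 is doubly bonded to the carbonyl carbon C8. Both rearrangements give up the same bond: C1-C5 breaks. They differ in where C5 is bonded in the product.

In channel 2, written `[H]/N=[C:5](/C)[CH2:1][N:7]=[C:8]=O>>[H]/N=[C:5](/C)[C:8](=O)[N:7]=[CH2:1]`, C5-C8 forms. The product `[H]/N=[C:5](/C)[C:8](=O)[N:7]=[CH2:1]` has the imine carbon on the carbonyl carbon, C1-N7 rises to a double bond, and N7-C8 drops to a single bond. The molecule remains an open chain.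

In channel 1, written `[H]/N=[C:5](/C)[CH2:1][N:7]=[C:8]=O>>[H]/N=[C:5](/C)[N:7]1[C:8](=O)[CH2:1]1`, C5-N7 forms and C1-C8 forms as well. The product `[H]/N=[C:5](/C)[N:7]1[CH2:1][C:8]1=O` holds a ring of three atoms, made of N7, C8 and C1, with the imine carbon attached to the ring nitrogen. Here too N7-C8 drops to a single bond.

In each channel the reacting atoms form a ring of four atoms at the transition state, and they are the same four atoms: C1, C5, N7 and C8. What is open, then? How far has each changing bond come at each saddle point? How is the charge spread over the four atoms? How high are the two barriers?

A word on terms: by bond order is meant the Wiberg bond order in the IAO basis, by charge the IAO charge, at B3LYP-D3(BJ)/def2-SVP on the data set's geometries.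

Take channel 2. For the new bond and the breaking one, C5-C8 has made 65% of its change in bond order at the transition state of channel 2, and C1-C5 has made 44% of its change in bond order. Side by side, at the transition state of channel 2, C5-C8 is further along than C1-C5. On its position as a whole, the transition state of channel 2 is central. The calculation finds C5 with a charge of 0.17 e at the transition state of channel 2, C1 with a charge of -0.14 e and C8 with a charge of 0.39 e.

Now channel 1, with three bonds to ask about. For the ring-closing bond, C1-C8 has made 88% of its change in bond order at the transition state of channel 1. For the other two, C5-N7 has made 46% of its change in bond order, and C1-C5 has made 47% of its change in bond order. Comparing them, at the transition state of channel 1, C5-N7 is less advanced than C1-C8, and C1-C5 and C5-N7 are about equally far along at the transition state of channel 1. On the whole, the transition state of channel 1 is late. Its four atoms show C1 with a charge of -0.22 e at the transition state of channel 1, C5 with a charge of 0.29 e and N7 with a charge of -0.30 e, and beside them C8 with a charge of 0.43 e.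

Now the energies, with the convention stated once: what follows is electronic energy at B3LYP-D3/TZVP in the gas phase wherever nothing else is named, with each barrier counted from the reactant as the data set optimised it on its own. The energies are the RGD1 data set's own, at B3LYP-D3/TZVP; the set assigned each saddle point to its reaction with a trained classifier and reports no path followed from any of them at a DFT level; bond orders and charges are ours, at B3LYP-D3(BJ)/def2-SVP on the data set's geometries.

What does each product side come to? In the computed energies, the reaction energy in electronic energy at B3LYP-D3/TZVP in the gas phase (between the molecules of the two sides, each as the data set optimised it on its own) on channel 2, 19.5 kcal/mol, is lower than that on channel 1, 33.8 kcal/mol.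

And the barriers? According to the calculation, going from channel 1 to channel 2 lowers the barrier in electronic energy at B3LYP-D3/TZVP in the gas phase (above the reactant as the data set optimised it on its own) by 5.1 kcal/mol, from 95.7 kcal/mol to 90.6 kcal/mol. As the verdict, channel 2 has the lower barrier of the two channels told here.

One atom is worth setting side by side in the two saddle points, the carbonyl carbon, which takes a new carbon partner in both channels. For it, the charge on C8 at the transition state of channel 2, 0.39 e, is more negative than that at the transition state of channel 1, 0.43 e.

Does the charge on C8 go along with the barrier here?

In this pair the lower barrier in electronic energy at B3LYP-D3/TZVP in the gas phase goes with the less positive charge on C8 at the transition state.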